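`C[N+:6](C)([O-:4])[CH2:9]/[CH:1]=[CH:8]/c1cccc(F)c1>>C[N:6](C)[O:4][C@@H:8](c1cccc(F)c1)[CH:1]=[CH2:9]`

`CCC(=O)/[CH:8]=[CH:1]/[CH2:9][N+:6](C)(C)[O-:4]>>CCC(=O)[C@H:8]([CH:1]=[CH2:9])[O:4][N:6](C)C`

Read from left to right, both reactions drawn here are of one class: each is a [2,3]-Meisenheimer rearrangement of an allylic amine oxide.

Both the 3-fluorophenyl member and the propanoyl member keep one reacting frame. N6 bears a positive formal charge, two methyl groups, the oxygen O4 with its negative formal charge, and the methylene carbon C9; C9 is bonded to C1, and C1 is double-bonded to C8. In both reactions C8-O4 forms and C9-N6 breaks, while C1-C9 rises to a double bond and C8-C1 drops to a single bond. The one group that differs stands on C8, the carbon that takes up the new bond to O4. In the 3-fluorophenyl member this group is a benzene ring with fluorine at the meta position, attached to C8 through a ring carbon. In the propanoyl member it is a three-carbon acyl group, attached to C8 through its carbonyl carbon. Each product carries no formal charges, and in it O4 bridges N6 and C8. N6 keeps its two methyl groups. C8 carries hydrogen, O4, the varied group and C1, and C1 and C9 form a terminal vinyl group with C9 as its methylene end.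

At 1.0 kcal/mol or less a gap counts as too close to call; electronic energy and the level B3LYP-D3(BJ)/def2-SVP hold for every barrier here; the geometries come from the gas phase for both media; the zero of both barriers is the reactant at its lowest located minimum.

In the gas phase, the 3-fluorophenyl member has a barrier of 9.2 kcal/mol and the propanoyl member one of 7.9 kcal/mol: the two lie 1.3 kcal/mol apart, and the propanoyl member has the lower barrier.

The 3-fluorophenyl member comes to a barrier of 11.7 kcal/mol in a conductor-like polarizable continuum model of toluene, the propanoyl member to one of 10.3 kcal/mol, a gap of 1.4 kcal/mol with the propanoyl member as the lower.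

With the change of medium the 3-fluorophenyl member's barrier moves by +2.5 kcal/mol and the propanoyl member's by +2.4 kcal/mol; taken as the propanoyl member's barrier less the 3-fluorophenyl member's, the gap is -1.3 kcal/mol in the gas phase and -1.4 kcal/mol in the conductor-like model of toluene, a move of 0.1 kcal/mol.

With 40 pairs of 31 reactions of this class counted, the same change of medium moves a barrier by 2.5 kcal/mol in the median and a pair's gap by 0.5 kcal/mol, sizes without sign; eight of ten gaps move by 0.7 kcal/mol or less; among the 19 pairs with a called gap in the gas phase the order is the same in the conductor-like model of toluene for 18, the other way round for none and too close to call for 1; this pair is among those counted.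

With a further pair of the class in view, the gap in the conductor-like model of toluene is estimated as the gap in the gas phase, plus or minus 0.7 kcal/mol in eight cases of ten; a barrier by itself moves by 2.5 kcal/mol in the median, at least twice as far as a gap (0.5 kcal/mol); how true the continuum model is lies outside these numbers.

Here the gap moves by 0.1 kcal/mol and so lies within the 0.7 kcal/mol that eight of ten keep; the order of the two holds, with the propanoyl member the lower in the gas phase as in the conductor-like model of toluene.

How often such an estimate holds was counted on some computed cases of the class; for further cases it may hold less often.

With the geometries unchanged, a better level, ωB97M-V/def2-TZVP, gives gas-phase barriers of 20.4 kcal/mol for the 3-fluorophenyl member and 19.6 kcal/mol for the propanoyl member.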